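Six atoms make up the ring in which the bonds change at the saddle point of `F/[CH:6]=[CH:2]/[CH:4]=[CH2:1].C[C:3](C=O)=[CH2:9]>>C[C@@:3]1(C=O)[C@@H:6](F)[CH:2]=[CH:4][CH2:1][CH2:9]1`: C1, C4, C2, C6, C3 and C9. The step drawn here, read from left to right, is a Diels-Alder reaction. The structures show a chain of four carbons, C6, C2, C4 and C1, with a fluorine on C6. In the partner, C3 carries a methyl group and a formyl group, and its double bond runs to the methylene end C9. Two bonds form, C1-C9 and C6-C3, and a ring of six carbons closes. C4-C2 rises to a double bond. C1-C4, C2-C6 and C9-C3 each drop to a single bond. In the product, C3 keeps its methyl and formyl groups and is bonded to C6, which keeps the fluorine.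

The saddle point discussed here is exo, and in it the formyl group is s-cis to the reacting C9-C3 double bond. It and the minima on both sides were optimised at B3LYP-D3(BJ)/def2-SVP, and every other level below is a single point on those structures. What remains open concerns the numbers. How far does the barrier differ from level to level? How high is it at each one? What reaction energy does each level give? The setting, unless another is named: electronic energy, B3LYP-D3(BJ)/def2-SVP, the gas phase, with a barrier measured from the separated molecules.

Four single-point levels stand beside the geometry's own, and the shifts come ahead of the barriers. Begin with the level that changes the basis set alone: set against B3LYP-D3(BJ)/def2-SVP, B3LYP-D3(BJ)/def2-TZVP//B3LYP-D3(BJ)/def2-SVP raises the barrier, counted from the separated molecules, by 4.5 kcal/mol; both barriers are in electronic energy in the gas phase. That basis set stays in place in the next level, where the functional changes: set against B3LYP-D3(BJ)/def2-SVP, M06-2X/def2-TZVP//B3LYP-D3(BJ)/def2-SVP raises the barrier, counted from the separated molecules, by 6.5 kcal/mol; both barriers are in electronic energy in the gas phase. The third level returns to the geometry's basis set and changes the functional alone: set against B3LYP-D3(BJ)/def2-SVP, PBE0-D3(BJ)/def2-SVP//B3LYP-D3(BJ)/def2-SVP lowers the barrier, counted from the separated molecules, by 1.7 kcal/mol; both barriers are in electronic energy in the gas phase. The fourth level has a functional and a basis set of its own: set against B3LYP-D3(BJ)/def2-SVP, ωB97X-D/6-311+G(d,p)//B3LYP-D3(BJ)/def2-SVP raises the barrier, counted from the separated molecules, by 6.5 kcal/mol; both barriers are in electronic energy in the gas phase.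

The barriers themselves come in the same order of levels, with the geometry's own at the head: one set of structures, the saddle point and the minima on both sides as optimised at B3LYP-D3(BJ)/def2-SVP, gives a barrier in electronic energy above the separated molecules in the gas phase of 11.5 kcal/mol at B3LYP-D3(BJ)/def2-SVP, 16.0 kcal/mol at B3LYP-D3(BJ)/def2-TZVP, 18.0 kcal/mol at M06-2X/def2-TZVP, 9.8 kcal/mol at PBE0-D3(BJ)/def2-SVP and 18.0 kcal/mol at ωB97X-D/6-311+G(d,p).

Now the reaction energies, from the two separate molecules to the ring product. The calculation yields a -41.7 kcal/mol reaction energy in electronic energy between the separate, relaxed molecules of the two sides at B3LYP-D3(BJ)/def2-SVP in the gas phase. The level that changes the basis set alone has a -33.9 kcal/mol reaction energy in electronic energy between the separate, relaxed molecules of the two sides at B3LYP-D3(BJ)/def2-TZVP//B3LYP-D3(BJ)/def2-SVP in the gas phase. Next comes a -41.6 kcal/mol reaction energy in electronic energy between the separate, relaxed molecules of the two sides at M06-2X/def2-TZVP//B3LYP-D3(BJ)/def2-SVP in the gas phase. The third single point has a -51.1 kcal/mol reaction energy in electronic energy between the separate, relaxed molecules of the two sides at PBE0-D3(BJ)/def2-SVP//B3LYP-D3(BJ)/def2-SVP in the gas phase. The fourth has a -44.3 kcal/mol reaction energy in electronic energy between the separate, relaxed molecules of the two sides at ωB97X-D/6-311+G(d,p)//B3LYP-D3(BJ)/def2-SVP in the gas phase.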